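The bonds to be made and broken can be read from `F[C@H:7]([F:2])[CH2:3][SiH3:1]>>[F:2][SiH3:1].F[CH:7]=[CH2:3]`: Si1-F2 forms, while Si1-C3 and C7-F2 break. As drawn, from left to right, this step is a four-centre beta-elimination of a 2-substituted ethylsilane.

What sits at the reacting atoms? The reactant, `F[C@H:7]([F:2])[CH2:3][SiH3:1]`, is a two-carbon chain. C3 is a methylene carbon that joins C7 to the silyl group, whose silicon, Si1, carries three hydrogens. C7, at the other end of the chain, carries one hydrogen and two fluorines, and F2 is the one of the pair that ends up on Si1.

What is new in the products? They are the fluorosilane `[F:2][SiH3:1]` and vinyl fluoride `[CH2:3]=[CH:7]F`. Si1 now bears F2 in place of C3. C3-C7 rises to a double bond, which leaves C3 as a methylene end and C7 with one fluorine and one hydrogen.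

Both barriers are electronic energies in the gas phase, counted from the reactant at its lowest located minimum, on geometries from B3LYP-D3(BJ)/def2-SVP. Between M06-2X/def2-TZVP and ωB97M-V/def2-TZVP this step's barrier moves by -3.4 kcal/mol: from 41.2 kcal/mol to 37.8 kcal/mol. Over 114 steps of the class, computed alike, that change has a median of -0.7 kcal/mol; its middle eight tenths run from -3.0 kcal/mol to +0.3 kcal/mol: this step lies under the lower end of that span. A median move of -0.7 kcal/mol is less than the scatter around it: the allowance counts for more than the median; for a next step of this class computed alike, add the class's median to its barrier at M06-2X/def2-TZVP and allow 2.3 kcal/mol either way for the barrier at ωB97M-V/def2-TZVP: of the steps counted, eight of ten or more bear that out. With nothing added this step's barrier at M06-2X/def2-TZVP lies 3.4 kcal/mol from the one at ωB97M-V/def2-TZVP; the class's median brings it to 40.5 kcal/mol, which is 2.7 kcal/mol off: outside the allowance. This step is not among the 114 steps counted.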